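In `CO[C:7](=O)[C@@:8]1(C)[CH:3]=[CH:2][CH:9]=[C:5]1COC(C)=O>>CO[C:7](=O)[C@@:5]1(COC(C)=O)[C:8](C)=[CH:3][CH:2]=[CH:9]1`, the bond to be made is C7-C5 and the bond to be broken is C7-C8. As drawn, from left to right, this step is a [1,5]-sigmatropic shift of an acyl group around a cyclopentadiene ring. The reactant `CO[C:7](=O)[C@@:8]1(C)[CH:3]=[CH:2][CH:9]=[C:5]1COC(C)=O` is a substituted cyclopentadiene whose five-membered carbon ring runs C8, C3, C2, C9, C5 and back to C8. C8 is the saturated ring carbon, a quaternary stereocentre: besides its ring neighbours C3 and C5 it bears a methyl group and the ester group. That ester group is joined to the ring through its carbonyl carbon C7, which also carries the carbonyl oxygen and a methoxy group. The ring holds two double bonds, C2-C3 and C5-C9, and a single bond C9-C2 links them. C3, C2 and C9 each carry one hydrogen. C5 carries no hydrogen; its substituent is an acetoxymethyl group, a methylene group bonded through oxygen to an acetyl group. C8 and C5 are neighbours in the ring, so C7 moves to the carbon adjacent to the one that holds it in the reactant. In the same step, C5-C9 drops to a single bond and C2-C3 drops to a single bond, while C9-C2 rises to a double bond and C8-C3 rises to a double bond. The product `CO[C:7](=O)[C@:5]1(COC(C)=O)[CH:9]=[CH:2][CH:3]=[C:8]1C` has a new diene, C8-C3 and C9-C2, and its saturated ring carbon is now C5, a stereocentre bearing the ester group and the acetoxymethyl group, while C8 bears the methyl group alone. Electronic energies in the gas phase, barriers from the reactant at its lowest located minimum; both levels on geometries from B3LYP-D3(BJ)/def2-SVP. +1.9 kcal/mol: by so much this step's barrier moves from B3LYP-D3(BJ)/def2-SVP, 32.0 kcal/mol, to ωB97M-V/def2-TZVP, 33.9 kcal/mol. Eight of ten of the 60 steps of its class computed alike show a move between 0.0 kcal/mol and +3.2 kcal/mol, with a median of +2.2 kcal/mol: this step lies inside that span. A next step of this class computed alike: its barrier at B3LYP-D3(BJ)/def2-SVP plus the class's median, give or take 2.2 kcal/mol, is what to expect at ωB97M-V/def2-TZVP: it held in eight of ten or more of these steps. On this step itself 32.0 kcal/mol with the median added gives 34.2 kcal/mol, 0.3 kcal/mol from the 33.9 kcal/mol at ωB97M-V/def2-TZVP: within that allowance.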